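The forecaster had the drawn structures, the bonds that change and the question in front of it, and it had no number from the calculation: no energy, no length, no bond order. The reaction as drawn is `COC(=O)[N:8]=[N+:3]=[N-:9].COC(=O)O[CH:2]=[CH2:5]>>COC(=O)O[C@@H:2]1[N:8](C(=O)OC)[N:3]=[N:9][CH2:5]1`.

As drawn, from left to right, this step is a 1,3-dipolar cycloaddition of an azide to an alkene.

Partner A is `COC(=O)[N:8]=[N+:3]=[N-:9]`, which bears N3, N8 and N9, and partner B is `[CH2:5]=[CH:2]OC(=O)OC`, which bears C2 and C5. On the azide, N8 carries the methoxycarbonyl group, N3 is the middle nitrogen and N9 is the free end. On the alkene, C2 carries the carbonate oxygen and C5 is the bare methylene end. N8-C2 and N9-C5 are the two new bonds. N8-N3 drops to a single bond, and C2-C5 drops to a single bond as well. The product is a five-membered ring of N8, N3, N9, C5 and C2, with the methoxycarbonyl group still on N8 and the carbonate still on C2.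

The forecaster reasoned that the group on N8 would pull electron density out of the azide and leave N9 as its most electrophilic site. It reasoned that the carbonate oxygen would push electron density into the alkene and make C5 the nucleophilic end. The forecaster inferred that C5 and N9 should make the natural first contact. It thought that C2 could carry partial positive charge with help from the oxygen lone pair, and it pictured N8-C2 lagging for that reason. The forecaster expected N9-C5 to be the shorter forming bond at the transition state and N8-C2 the longer one. Well-matched substituents should give a small frontier-orbital gap. Bending the linear azide and pyramidalizing the alkene carbons would add a cost. The forecaster concluded with one firm figure for the barrier above the separated molecules. The forecaster pictured partial bonding on one side, bonding just beginning on the other and a moderately distorted alkene, and it judged the transition state to be central.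

Now to the calculation, starting with the energies: unless something else is named, barriers are counted from the separated molecules and given in electronic energy, in the gas phase, at ωB97M-V/def2-TZVP//B3LYP-D3(BJ)/def2-SVP. In the calculation, the barrier in electronic energy above the separated molecules in the gas phase, always with the saddle point and the minima on both sides as optimised at B3LYP-D3(BJ)/def2-SVP, comes to 12.2 kcal/mol at B3LYP-D3(BJ)/def2-SVP, 10.8 kcal/mol at B3LYP-D3(BJ)/6-31G(d), 22.8 kcal/mol at M06-2X/def2-TZVP, 18.8 kcal/mol at ωB97X-D/6-311+G(d,p) and 20.0 kcal/mol at ωB97M-V/def2-TZVP. The blind forecast of 18.0 kcal/mol for the barrier in electronic energy above the separated molecules at ωB97M-V/def2-TZVP//B3LYP-D3(BJ)/def2-SVP in the gas phase lies 2.0 kcal/mol under the calculated value and counts as a hit.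

Past the saddle point, the calculation reaches a -33.4 kcal/mol reaction energy between the separate, relaxed molecules of the two sides, in electronic energy at ωB97M-V/def2-TZVP//B3LYP-D3(BJ)/def2-SVP in the gas phase.

What does the shape at the saddle point cost each partner? The electronic distortion energy of partner A at B3LYP-D3(BJ)/def2-SVP in the gas phase, 24.9 kcal/mol, is larger than that of partner B, 7.1 kcal/mol. The 24.9 kcal/mol of electronic energy to distort partner A, the 7.1 kcal/mol of electronic energy to distort partner B and the electronic interaction energy of -19.8 kcal/mol between them add up to the barrier of 12.2 kcal/mol in electronic energy above the separated molecules at B3LYP-D3(BJ)/def2-SVP in the gas phase.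

Two distances at the saddle point come next. The optimised structure has N8-C2 measuring 2.20 Å at the transition state. The forecast of 2.40 Å for N8-C2 is 0.20 Å longer than the calculated value. For the other new bond, the same structure has N9-C5 measuring 2.08 Å. The forecast of 2.10 Å for N9-C5 is 0.02 Å longer than the calculated value and counts as a hit.

For the bonding itself, by bond order is meant the Wiberg bond order in the IAO basis, by charge the IAO charge, at B3LYP-D3(BJ)/def2-SVP. How far have the bonds come at the saddle point? On the old bonds of the two partners, the calculation shows N8-N3 with a bond order of 1.34 at the transition state, C2-C5 with a bond order of 1.50 and N3-N9 with a bond order of 2.13. On the new ones, N8-C2 has covered 29% of the way to its product bond order, and N9-C5 has covered 40% of the way to its product bond order. The two forming bonds have made 34% of their change in bond order on average. The blind forecast that the transition state would be central does not hold: the saddle point is early.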